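Here is the problem as it is set. We have the rearrangement `C/[C:5](N)=[N:7]\[N:6](C)[C:9](=O)O>>C[C@:5]1(N)[N:7]([C:9](=O)O)[N:6]1C`, one molecule on each side. How high is the barrier, and which of the two forming bonds, N6-C5 or C9-N7, is further along at the transition state? On the convention: energies are given in electronic energy at B3LYP-D3/TZVP in the gas phase, unless something else is named, and a barrier is counted from the reactant as the data set optimised it on its own. The energies are the RGD1 data set's own, at B3LYP-D3/TZVP; the set assigned the saddle point to this reaction with a trained classifier and reports no path followed from it at a DFT level; bond orders and charges are ours, at B3LYP-D3(BJ)/def2-SVP on the data set's geometries.

We begin with the drawn structures. In the reactant, C5 bears a methyl group and an amino group and is doubly bonded to N7. N7 is singly bonded to N6, and N6 bears a methyl group and the carboxyl carbon C9. In the product, C5, N7 and N6 make a three-membered ring, and the carboxyl group stands on N7. Two bonds are new, then: N6-C5 forms and C9-N7 forms. One bond is given up: N6-C9 breaks. C5-N7 drops to a single bond. The reacting atoms C5, N7, N6 and C9 make up a ring of four atoms at the saddle point.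

What would one say about the height without a computer? The forecaster reasoned that the reactant would give up conjugation among the amino group, the double bond and the carboxyl group. It reasoned that the saddle point should carry the cost of a partly closed small ring and of a carboxyl carbon bridging two neighbouring nitrogens. The forecaster thought that the amino group and the carbonyl could help somewhat, but it expected a very high barrier all the same.

For this case the calculation gives a barrier of 72.8 kcal/mol in electronic energy at B3LYP-D3/TZVP in the gas phase (above the reactant as the data set optimised it on its own). On that height: the blind forecast of 58.0 kcal/mol for the barrier in electronic energy at B3LYP-D3/TZVP in the gas phase (above the reactant as the data set optimised it on its own) came out 14.8 kcal/mol too low. Between the two sides the calculation gives a reaction energy of 29.5 kcal/mol in electronic energy at B3LYP-D3/TZVP in the gas phase (between the molecules of the two sides, each as the data set optimised it on its own). For the way back it gives a reverse barrier of 43.3 kcal/mol in electronic energy at B3LYP-D3/TZVP in the gas phase (above the product as the data set optimised it on its own).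

Now the geometry of the saddle point. The forecaster expected N6-C5 to be long still, since it thought that the ring would be the slower partner of the acyl shift. It expected N6-C9 to be stretched to a bridging distance.

The calculated saddle point shows lengths of 1.62 Å for N6-C5 and 1.70 Å for C9-N7 and 1.50 Å for N6-C9 at the transition state. On the ring-closing bond: the forecast of 1.97 Å for N6-C5 came out 0.35 Å too long. On the breaking bond: the forecast of 1.85 Å for N6-C9 came out 0.35 Å too long.

The second question needs bond orders, and we fix our terms: by bond order is meant the Wiberg bond order in the IAO basis, by charge the IAO charge, at B3LYP-D3(BJ)/def2-SVP on the data set's geometries. The calculation gives N6-C5 with a bond order of 0.67 at the transition state and C9-N7 with a bond order of 0.54. The bond that is given up appears as N6-C9 with a bond order of 0.77, and the former double bond as C5-N7 with a bond order of 1.05. On how far each forming bond has come: N6-C5 stands at 73% of its change in bond order, and C9-N7 stands at 46% of its change in bond order. For the breaking bond, N6-C9 stands at 34% of its change in bond order. The forecaster's guess that ring closure would lag behind the acyl shift did not hold. Over all three, the three forming and breaking bonds have made 51% of their change in bond order on average, and the saddle point is central.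

The answer: a barrier of 72.8 kcal/mol in electronic energy at B3LYP-D3/TZVP in the gas phase (above the reactant as the data set optimised it on its own); N6-C5 further along than C9-N7 at the transition state.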